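`C=[CH:5][C:1](C)(C)[C:9](=O)[NH:8]O`

The question is what the group on N8 does to the barrier of one fragmentation, compared between the hydroxy member `C=[CH:5][C:1](C)(C)[C:9](=O)[NH:8]O` and the hydrogen member `C=CC(C)(C)C(N)=O`.

In both molecules C1 carries two methyl groups, the vinyl group through C5, and the carbonyl carbon C9, while C9 carries the carbonyl oxygen and N8. N8 carries a hydroxy group and a hydrogen in the hydroxy member and two hydrogens in the hydrogen member. In both members N8-C5 forms, C1-C5 breaks, C9-N8 breaks and C1-C9 rises to a double bond. The reacting atoms C1, C5, N8 and C9 form a ring of four atoms at the transition state. Both members give `CC(C)=C=O`, and the second fragment is `C=[CH:5][NH:8]O` for the hydroxy member and `C=[CH:5][NH2:8]` for the hydrogen member. The varied group stands directly on N8, an atom that gains one bond and loses one.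

The forecaster reasoned that C9-N8 would be the decisive bond. It argued that a hydroxy group on N8 would pull electron density toward its oxygen and would reduce the donation of the nitrogen lone pair into the carbonyl. A weaker bond to break should give a lower barrier. The forecaster judged that this effect would outweigh those acting against it. The forecaster expected the hydroxy member to have the lower barrier by a moderate margin.

Unless something else is named, an energy here is an electronic energy at ωB97M-V/def2-TZVP on geometries from B3LYP-D3(BJ)/def2-SVP in the gas phase, and a barrier is counted from the minimum at the reactant end of the path. On the direction of the effect, the blind forecast that the hydroxy member would have the lower barrier holds: the barrier in electronic energy above the minimum at the reactant end of the path at ωB97M-V/def2-TZVP//B3LYP-D3(BJ)/def2-SVP in the gas phase for the hydrogen member, 90.1 kcal/mol, is higher than that for the hydroxy member, 82.5 kcal/mol. The blind forecast of 2.0 kcal/mol for the gap by which the hydroxy member would lie below the other, both barriers taken in electronic energy above the minimum at the reactant end of the path at ωB97M-V/def2-TZVP//B3LYP-D3(BJ)/def2-SVP in the gas phase, came out 5.6 kcal/mol too small. Set side by side in the calculation, the barrier in electronic energy above the minimum at the reactant end of the path at ωB97M-V/def2-TZVP//B3LYP-D3(BJ)/def2-SVP in the gas phase of the hydroxy member lies 7.6 kcal/mol below that of the hydrogen member.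

Now the two transition states, starting from the atom that carries the change. The bond orders are of Wiberg's kind, in the IAO basis and the charges are IAO charges, at B3LYP-D3(BJ)/def2-SVP. For the forming bond at N8, N8-C5 at the transition state of the hydrogen member, 1.60 Å, is longer than that bond at the transition state of the hydroxy member, 1.55 Å. For the breaking bond at N8, C9-N8 at the transition state of the hydrogen member, 1.57 Å, and N8-C9 at the transition state of the hydroxy member, 1.59 Å, are about the same. On N8 itself, the charge on N8 at the transition state of the hydroxy member, 0.01 e, is more positive than that at the transition state of the hydrogen member, -0.32 e. For the two carbons of the new double bond, the charge on C1 at the transition state of the hydrogen member, -0.08 e, and that at the transition state of the hydroxy member, -0.09 e, are about the same, and the charge on C9 at the transition state of the hydrogen member, 0.42 e, and that at the transition state of the hydroxy member, 0.41 e, are about the same.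

Progress along the bonds comes next. N8-C5 is further along than C1-C5 at the transition state of the hydroxy member, and N8-C5 is further along than N8-C9 at the transition state of the hydroxy member. At the transition state of the hydrogen member, N8-C5 is further along than C1-C5, and at the transition state of the hydrogen member, C9-N8 is less advanced than N8-C5. In the same structure, at the transition state of the hydrogen member, C1-C5 and C9-N8 are about equally far along. Along the path, the transition state is central in both members. As for where the step ends, the reaction energy in electronic energy between the minima at the two ends of the path at ωB97M-V/def2-TZVP//B3LYP-D3(BJ)/def2-SVP in the gas phase for the hydrogen member, 39.5 kcal/mol, is higher than that for the hydroxy member, 35.1 kcal/mol.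

That leaves the breaking bond at C5: C1-C5 at the transition state of the hydroxy member, 2.01 Å, is longer than that bond at the transition state of the hydrogen member, 1.85 Å.

And the C1-C5 distance at the transition state beside the barrier?

In this pair the lower barrier in electronic energy above the minimum at the reactant end of the path at ωB97M-V/def2-TZVP//B3LYP-D3(BJ)/def2-SVP in the gas phase goes with the longer C1-C5 distance at the transition state.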